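On seeing `CC[C@@H](N1CCN(c2nc3ccc[c:8](c3s2)[F:2])CC1)c1nnnn1Cc1cccs1.[S-:7]c1ccccc1>>s1c(Cn2nnnc2[C@H](N2CCN(c3nc4ccc[c:8](c4s3)[S:7]c3ccccc3)CC2)CC)ccc1.[F-:2]`, the forecaster thought the ring poorly activated. What happens here is an attack of an anion at a halogen-bearing aromatic carbon. In the drawn structures C8 carries F2 on the benzo ring of the benzothiazole, and S7 bears the negative charge of the thiophenolate. In the product S7 is bonded to C8 and F2 has become fluoride, so C8-S7 forms and C8-F2 breaks.

The forecaster reasoned that C8 sat beside the ring-fusion carbon bearing the ring sulfur and that no nitro or cyano group stood ortho or para to it. It argued that the ring nitrogen would offer only modest help with negative charge at that position. The piperazine nitrogen on the thiazole carbon was thought to push electron density into the ring system and to make C8 a weaker electrophile. In the forecaster's view thiophenolate would be a well-stabilized anion, whereas bare fluoride would be a very poorly stabilized one. The forecaster judged the carbon-fluorine bond stronger than the new carbon-sulfur bond. The forecaster concluded that the step should be uphill, with a late transition state. A transition state of that kind should have C8-S7 nearly formed, only somewhat longer than in the product. C8-F2 should be clearly stretched, with the fluoride carrying away much of the negative charge. Both the stabilized anion and the poor acceptor ring should add to the barrier. The forecaster reasoned that tightening the two partners would also cost some entropy.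

The neural network potential OrbMol v2 yielded geometries and energies. The zero is the complex of the two partners, with gas-phase free energy (1 atm, 298 K, low modes after Grimme), save where noted. The computation gives a barrier of 31.1 kcal/mol. The blind forecast of 32.0 kcal/mol for the barrier lies 0.9 kcal/mol over the calculated value. Next comes a reaction energy that comes to 5.4 kcal/mol from start to end of the path, where the products stay together as one complex. The barrier belongs to one starting conformer.

Now the geometry of the two bonds. GFN2-xTB provided both the charges and the Wiberg bond orders. The optimised product has C8-S7 measuring 1.78 Å in the path's last minimum. The saddle point has C8-S7 measuring 2.19 Å at the saddle point. The forecast of 2.02 Å for C8-S7 is 0.17 Å shorter than the calculated value. That same structure shows C8-S7 with a bond order of 0.44, and beside it C8-F2 with a bond order of 0.90.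

The carbon-fluorine bond remains. The reactant has C8-F2 of length 1.35 Å in the path's first minimum. The saddle point has C8-F2 at 1.40 Å at the transition state. The guess of 1.85 Å for C8-F2 is 0.45 Å longer than the calculated value. The potential aims to copy ωB97M-V with def2-TZVPD. One shift fitted to DFT on similar steps lowered the energy of the saddle point by three tenths of a kcal/mol.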